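What does the step `C/[N:8]=[C:7](\C)[O:6][c:3]1ccccc1Cl>>C[N:8]([C:7](C)=[O:6])[c:3]1ccccc1Cl` do to its atoms, bond by bond, and what barrier goes with it? The bond C3-N8 has to be made and the bond C3-O6 has to be broken. The step drawn here, read from left to right, is a Chapman rearrangement. The reactant is an aryl imidate. Its benzene ring has six carbons: C3 carries O6, the ring carbon next to C3 carries the chlorine, and the other four ring carbons each carry a hydrogen. O6 is the link from the ring to C7. C7 carries a methyl group, has a single bond to O6 and has a double bond to N8. N8 carries a methyl group of its own and has C7 as its one other neighbour. In the chain as drawn, O6 and C7 stand between C3 and N8. The aryl group is the unit that changes its point of attachment: C3 parts from O6 and takes up N8, at the other end of that chain. C3 has the same two ring neighbours on both sides of the arrow. The chlorine stays on its ring carbon, and each methyl group stays on its atom. One molecule goes in and one comes out, with the same atoms on both sides and no formal charge on either. O6-C7 rises to a double bond, and C7-N8 drops to a single bond. The product is a tertiary amide: N8 now bears three carbons, namely C3, C7 and its methyl group, and O6 is a carbonyl oxygen bound to C7 alone. Counted from the reactant at its lowest located minimum: electronic energies, gas phase, geometries from B3LYP-D3(BJ)/def2-SVP throughout. At B3LYP-D3(BJ)/def2-SVP this step's barrier is 38.9 kcal/mol, at ωB97M-V/def2-TZVP 39.6 kcal/mol: a move by +0.7 kcal/mol. Over 117 steps of the class, computed alike, that change has a median of +0.3 kcal/mol; its middle eight tenths run from -0.8 kcal/mol to +1.3 kcal/mol: this step lies inside that span. The class's median move, +0.3 kcal/mol, is small: what counts on a next step of this class computed alike is the allowance: the barrier at B3LYP-D3(BJ)/def2-SVP with the median added came within 1.1 kcal/mol of the barrier at ωB97M-V/def2-TZVP in eight of ten or more of these steps. For this step the sum is 39.2 kcal/mol and the barrier at ωB97M-V/def2-TZVP 39.6 kcal/mol: 0.4 kcal/mol apart, within the allowance; without the median added the miss is 0.7 kcal/mol; this step is one of the 117 steps counted.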